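How much does the one new bond of this step cost? The reaction as drawn is `c1cc(ccc1OCc1ccccn1)C(N(C[CH:4]=[CH2:2])c1c(cc(c(-c2[nH]ccn2)[c:5]1)Cl)C)=O>>C(c1ccc(cc1)OCc1ccccn1)(N1c2[c:5](c(c(Cl)cc2C)-c2ncc[nH]2)[CH2:2][CH:4]C1)=O`. The drawing shows a six-membered ring closure by an aryl radical onto an allyl group. Ahead of any number, the structures have to be read. In the reactant, C5 is the ring carbon that carries the open valence. It stands between the carbon bearing the imidazole group and the carbon bearing the amide nitrogen. That nitrogen holds the allyl group, whose terminal methylene carbon is C2 and whose inner carbon is C4, and also a benzoyl group with a pyridylmethoxy substituent. Which bonds must change? C2-C5 forms, and C2-C4 falls to a single bond. Nothing drawn breaks, and in the product the open valence sits on C4.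

What has to be known next is geometric: how close do C2 and C5 stand at the transition state, and how much has the double bond stretched there? The optimised structure has C2-C5 at 2.37 Å in the transition structure, beside C2-C4 measuring 1.34 Å at the saddle point. A length alone tells little, so the two sides of the step belong next to it. The double bond of the reactant appears as C2-C4 at 1.33 Å at the start of the path. The closed ring contains C2-C5 at 1.51 Å at the product end and C2-C4 at 1.49 Å at the end of the path.

Now the cost. For the energies, counting starts at the reactant-side minimum, with gas-phase electronic energy. A neural network potential named OrbMol v2 gave both geometries and energies. This ring closure carries a barrier of 4.8 kcal/mol. And where does the step finish, once the ring is made? The computation shows a -39.8 kcal/mol reaction energy from the first minimum to the last. The path began from one starting conformer. The potential approximates ωB97M-V in def2-TZVPD.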